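Which bonds change in this step, and what does its barrier in two kinds of calculation say for a next step of its class? In the amine borane `[BH3-:1][NH3+:3]`, B1 and N3 are bonded to each other; B1 carries H1, two further hydrogens and a formal negative charge, and N3 carries H3, two further hydrogens and a formal positive charge. In the ketone `[O:7]=[C:8](C1CC1)C1CC1`, C8 carries two cyclopropyl groups and a double bond to O7. The step as drawn is `[BH3-:1][NH3+:3].C1CC1[C:8](C1CC1)=[O:7]>>[BH2:1][NH2:3].C1CC1[CH:8](C1CC1)[OH:7]`. As drawn, from left to right, this step is a transfer of two hydrogens from an amine borane to a carbonyl group. Two bonds break, B1-H1 and H3-N3; two bonds form, H1-C8 and H3-O7; and C8-O7 drops to a single bond. In `[OH:7][CH:8](C1CC1)C1CC1`, C8 now bears the former H1 and O7 bears the former H3 as a hydroxyl group; in `[BH2:1][NH2:3]`, B1 and N3 each bear two hydrogens and neither carries a formal charge. Counted from the separated molecules: electronic energies, gas phase, geometries from B3LYP-D3(BJ)/def2-SVP throughout. Between B3LYP-D3(BJ)/def2-SVP and ωB97M-V/def2-TZVP this step's barrier moves by +6.0 kcal/mol: from 3.4 kcal/mol to 9.4 kcal/mol. The class's own record, 53 steps computed alike: a median move of +5.4 kcal/mol, eight of ten from +5.1 kcal/mol to +6.2 kcal/mol: this step lies inside that span. For a next step computed alike expect the barrier at ωB97M-V/def2-TZVP within 0.8 kcal/mol of its barrier at B3LYP-D3(BJ)/def2-SVP plus the class's median: the sum lay that near in eight of ten or more of the steps counted. If nothing is added, this step's barrier at B3LYP-D3(BJ)/def2-SVP is 6.0 kcal/mol off the one at ωB97M-V/def2-TZVP; with the median added the sum reads 8.8 kcal/mol and misses by 0.6 kcal/mol: within the allowance. The 53 steps counted include this step.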